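Problem. Take the rearrangement `[H]/N=[C:1](/N)[N:2](C)/[C:5](C)=[N:7]\C>>[H]/N=[C:1](/N)[N:7](C)/[C:5](C)=[N:2]/C`, in which the carbon C1 sits on N2 in the reactant and on N7 in the product. How high is the barrier, and what is the reaction energy? The convention for the answer: unless something else is named, an energy here is an electronic energy at B3LYP-D3/TZVP in the gas phase, and a barrier is counted from the reactant as the data set optimised it on its own. The RGD1 data set reports no path followed from this saddle point at a DFT level; it assigned the saddle point to this reaction with a trained classifier; the energies, at B3LYP-D3/TZVP, are the set's own, and the bond orders and charges are ours, at B3LYP-D3(BJ)/def2-SVP on the set's geometries.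

Solution. I read the structures before anything else. In the reactant `[H]/N=[C:1](/N)[N:2](C)/[C:5](C)=[N:7]\C` the carbon C1 bears an imino group and an amino group, and its third bond goes to N2. N2 also bears a methyl group and is bonded to C5. C5 bears a methyl group of its own and is drawn with a double bond to N7, which has the remaining methyl group. In the product `[H]/N=[C:1](/N)[N:7](C)/[C:5](C)=[N:2]/C` the two nitrogens have swapped roles. So C1-N7 forms and N2-C1 breaks. As drawn, N2-C5 rises to a double bond and C5-N7 drops to a single bond. The reacting atoms C1, N2, C5 and N7 make a ring of four atoms at the transition state. Both sides have the same constitution, with the same groups on the same kinds of atom.

What kind of saddle point, and how costly? The forecaster reasoned that the two sides are the same kind of molecule, so that C1 should sit about equally distant from both nitrogens. The forecaster pictured N7 attacking the trigonal carbon C1 while the bond to N2 gives up. It reasoned that the nitrogen groups on C1 donate into that carbon, so that both partial bonds should be long compared with an ordinary single bond of this kind. On the energy side, the forecaster argued that the overlap in a ring of four atoms would be poor and that this would be costly. It thought that positive charge building on C1 could spread over the carbon's own nitrogens, which should keep the cost from becoming extreme.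

Now the geometry. The calculation gives 1.76 Å for C1-N7 and 1.74 Å for N2-C1 at the transition state. On the forming bond: the forecast of 2.02 Å for C1-N7 is 0.26 Å longer than the calculated value. On the breaking bond: the forecast of 2.02 Å for N2-C1 is 0.28 Å longer than the calculated value.

How far has each bond changed at the saddle point? A word on terms: by bond order is meant the Wiberg bond order in the IAO basis, by charge the IAO charge, at B3LYP-D3(BJ)/def2-SVP on the data set's geometries. The calculation gives C1-N7 with a bond order of 0.54 at the transition state and N2-C1 with a bond order of 0.57. In shares of the change: C1-N7 stands at 53% of its change in bond order, and N2-C1 stands at 46% of its change in bond order. The two bonds inside the amidine unit come out as N2-C5 with a bond order of 1.37 and C5-N7 with a bond order of 1.48. As for where the saddle point lies between the two sides, the transition state is central, and the calculation gives a synchronicity of 0.92 at the transition state.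

Where does the charge sit? The calculation puts a charge of 0.38 e on C1 at the transition state, next to a charge of -0.27 e on N2 and a charge of -0.23 e on N7.

Now the energies. For the forward direction the calculation gives a barrier of 41.0 kcal/mol in electronic energy at B3LYP-D3/TZVP in the gas phase (above the reactant as the data set optimised it on its own). On the barrier: the blind forecast of 37.0 kcal/mol for the barrier in electronic energy at B3LYP-D3/TZVP in the gas phase (above the reactant as the data set optimised it on its own) lies 4.0 kcal/mol under the calculated value. Between the two sides the calculation gives a 0.0 kcal/mol reaction energy in electronic energy at B3LYP-D3/TZVP in the gas phase (between the molecules of the two sides, each as the data set optimised it on its own). For the way back it gives a reverse barrier in electronic energy at B3LYP-D3/TZVP in the gas phase (above the product as the data set optimised it on its own) that comes to 41.0 kcal/mol.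

In short: a barrier of 41.0 kcal/mol in electronic energy at B3LYP-D3/TZVP in the gas phase (above the reactant as the data set optimised it on its own); a reaction energy of 0.0 kcal/mol in electronic energy at B3LYP-D3/TZVP in the gas phase (between the molecules of the two sides, each as the data set optimised it on its own).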